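In `C=CC[N+:2](=[CH2:9])[O-:6]`, N2 carries three groups: an allyl group, the methylene carbon C9, joined by a double bond, and the oxygen O6, joined by a single bond. N2 bears a formal positive charge and O6 a formal negative charge. C9 holds two hydrogens and is otherwise bonded only to N2. In `CC(C)(C)[C:7]#[CH:1]`, C1 and C7 are joined by a triple bond; C1 holds one hydrogen, and C7 holds a tert-butyl group. The allyl group is attached to N2 through its methylene carbon, and its carbon-carbon double bond is drawn alike on both sides of the reaction. The right-hand side is `C=CC[N:2]1[CH2:9][CH:1]=[C:7](C(C)(C)C)[O:6]1`. The step drawn here, read from left to right, is a 1,3-dipolar cycloaddition of a nitrone to an alkyne.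

Comparing the two sides, C9 is now bonded to C1 and O6 to C7, so the two new bonds are C9-C1 and O6-C7. They close a five-membered ring made of N2, C9, C1, C7 and O6. The ring of the transition state holds the same five atoms. The tert-butyl group stands on C7, the ring carbon bonded to O6, and the hydrogen of the alkyne stands on C1, the ring carbon bonded to C9. C9-N2 drops to a single bond. C1-C7, triple in the alkyne, is a double bond in the ring. The formal charges on N2 and O6 are absent on the right-hand side, where both atoms are neutral.

The level here is B3LYP-D3(BJ)/def2-SVP in the gas phase and the kind of energy electronic energy, save where another is named; a barrier is measured from the complex of the two partners. Bond orders are Wiberg bond orders in the IAO basis. Along the path the bonds change in one stage.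

The atoms to look at are C9 with C1, and O6 with C7. The point at 26% of the stretch of the path in which the bonds change has an electronic energy at B3LYP-D3(BJ)/def2-SVP in the gas phase of 12.5 kcal/mol above the complex of the two partners, with 2.35 Å for C9-C1 (bond order 0.19), 2.37 Å for O6-C7 (0.15).

Where does the transition state lie? 38% of the stretch of the path in which the bonds change lies before the transition state. Judged by how far the bond changes have come at the transition state, 30% on average (under 40% early, over 60% late), the transition state is early; the per cent of the stretch says where it lies on the way, which is another measure.

How high does the energy stand at the transition state? The calculation gives a barrier above the complex of the two partners, in electronic energy at B3LYP-D3(BJ)/def2-SVP in the gas phase that comes to 14.3 kcal/mol. Beside it stands a barrier above the complex of the two partners, in electronic energy at ωB97M-V/def2-TZVP//B3LYP-D3(BJ)/def2-SVP in the gas phase that comes to 16.9 kcal/mol.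

C9 with C1 and O6 with C7 are the pairs to read again. The point at 74% of the stretch of the path in which the bonds change has an electronic energy at B3LYP-D3(BJ)/def2-SVP in the gas phase of 9.5 kcal/mol below the complex of the two partners, with 1.65 Å for C9-C1 (bond order 0.89), 1.86 Å for O6-C7 (0.68). At 74% of that stretch the path is not yet at its end: the energy there lies 35.3 kcal/mol above the minimum at the product end of the path. Computed for the whole step is a reaction energy between the minima at the two ends of the path, in electronic energy at B3LYP-D3(BJ)/def2-SVP in the gas phase that comes to -44.8 kcal/mol.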